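Let us put on the board what the forecaster could see: the two reactants, `[CH2:9]=[CH2:3]` and `N#[C:8][CH2:6][N:5]=[C:2]=N`, the product `[H]/N=[C:2](\[N:5]=[CH2:6])[CH2:3][CH2:9][C:8]#N`, and the list of bonds that change. What it could not see is any number from the calculation, neither a length nor an energy.

We read the drawings ourselves to begin with. In the reactant the cyano carbon C8 is bonded to the methylene carbon C6, which is bonded to N5, and N5 is doubly bonded to C2. In the product C8 is bonded to C9, and C3 is bonded to C2. Two bonds are new, then: C9-C8 forms and C3-C2 forms. One bond goes: C6-C8 breaks. Around them, C6-N5 rises to a double bond, C2-N5 drops to a single bond, and C3-C9 drops to a single bond. The reacting atoms C2, N5, C6, C8, C9 and C3 make a ring of six at the transition state.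

Now the forecast. The forecaster pictured a cyano group handed over within that ring where an ene reaction would hand over a hydrogen. It reasoned that such a transfer should be costly, since the nitrile carbon would have to hold a partial extra bond and bend away from linearity. It argued as well that the cumulated double bonds would have to give up their stabilisation. The forecaster judged the alkene a poor partner, and it concluded that the barrier should stand above those of ene steps that move hydrogen. For the geometry it expected two forming bonds of about equal length. The one to the cyano carbon was expected to be slightly the longer, because that carbon would be letting go of C6 as well. The forecaster thought the reaction should give off some energy, which it reasoned would keep the transition state from being late. It expected a central transition state.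

We turn to the saddle point, where the calculation gives lengths of 1.90 Å for C9-C8 and 1.95 Å for C3-C2 and 1.62 Å for C6-C8 at the transition state. A word on terms: by bond order is meant the Wiberg bond order in the IAO basis, by charge the IAO charge, at B3LYP-D3(BJ)/def2-SVP on the data set's geometries. On how far the two forming bonds have come: C9-C8 has made 48% of its change in bond order at the transition state, and C3-C2 has made 48% of its change in bond order. For the breaking bond, C6-C8 has made 22% of its change in bond order. Over all three, on average the three forming and breaking bonds stand at 39% of their change in bond order.

Now we need energies, and a convention for them: unless something else is named, an energy here is an electronic energy at B3LYP-D3/TZVP in the gas phase, and a barrier is counted from the separate reactants, each as the data set optimised it on its own. Bond orders and charges are ours, at B3LYP-D3(BJ)/def2-SVP on the geometries of the RGD1 data set; the energies are that set's own, at B3LYP-D3/TZVP; the set assigned the saddle point to this reaction with a trained classifier, and it reports no path followed from it at a DFT level. For the climb the calculation gives a 52.3 kcal/mol barrier in electronic energy at B3LYP-D3/TZVP in the gas phase (above the separate reactants, each as the data set optimised it on its own). Between the two sides it gives a reaction energy of -23.6 kcal/mol in electronic energy at B3LYP-D3/TZVP in the gas phase (between the molecules of the two sides, each as the data set optimised it on its own). For the way back it gives a reverse barrier of 75.9 kcal/mol in electronic energy at B3LYP-D3/TZVP in the gas phase (above the product as the data set optimised it on its own).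

Item by item, then. On the bond to the cyano carbon: the blind forecast of 2.20 Å for C9-C8 at the transition state was 0.30 Å too long. On the bond to C2: the forecast of 2.10 Å for C3-C2 was 0.15 Å too long, which counts as a hit. On the look of the saddle point: the blind forecast that the transition state would be central does not hold: the saddle point is early. On the barrier: the blind forecast of 45.0 kcal/mol for the barrier in electronic energy at B3LYP-D3/TZVP in the gas phase (above the separate reactants, each as the data set optimised it on its own) was 7.3 kcal/mol too low.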